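`CCOC(=O)/[CH:7]=[CH:4]/[O:1][CH2:6][C:9]#[CH:8]>>CCOC(=O)[C@H:7]([CH:8]=[C:9]=[CH2:6])[CH:4]=[O:1]`

`C[Si](C)(C)C/[CH:7]=[CH:4]/[O:1][CH2:6][C:9]#[CH:8]>>C[Si](C)(C)C[C@H:7]([CH:8]=[C:9]=[CH2:6])[CH:4]=[O:1]`

Each of the two reactions drawn here, read from left to right, is a propargyl Claisen-type [3,3]-sigmatropic rearrangement to an allene.

The single change between the two structures is the group on C7. The ethoxycarbonyl member has an ethyl ester there, with its carbonyl carbon bonded directly to C7. The (trimethylsilyl)methyl member has a methylene bonded to C7 and to a silicon that carries three methyl groups. The rest of the two reactants is the same. Each is an ether: O1 links C4, one carbon of the C7-C4 double bond, to C6, a methylene attached to the alkyne C9-C8, whose end carbon C8 bears a hydrogen.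

In both reactions C7-C8 forms and O1-C6 breaks. C4-O1 rises to a double bond, and C4 is now an aldehyde carbon. C7-C4 drops to a single bond. C6-C9 rises to a double bond, and C9-C8 goes from triple to double. The reacting atoms form a ring of six atoms. The changed group stands on a reacting atom: C7 is the carbon that gains the new bond. In each product, C7 carries one hydrogen, the aldehyde carbon C4, the allene end C8 and the changed group. The allene runs through C8, C9 and C6, and it ends in a methylene at C6.

The energies in both media rest on the geometries optimised in the gas phase; electronic energy and the level B3LYP-D3(BJ)/def2-SVP hold for every barrier here; which barrier is the lower is said only for gaps over 1.0 kcal/mol; the zero of both barriers is the reactant at its lowest located minimum.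

For the ethoxycarbonyl member the barrier in the gas phase is 30.2 kcal/mol, for the (trimethylsilyl)methyl member it is 25.9 kcal/mol: the two lie 4.3 kcal/mol apart, and the (trimethylsilyl)methyl member has the lower barrier.

The ethoxycarbonyl member's barrier stands at 30.6 kcal/mol and the (trimethylsilyl)methyl member's at 25.9 kcal/mol in a conductor-like polarizable continuum model of acetonitrile; the gap is 4.7 kcal/mol, and the lower barrier is the (trimethylsilyl)methyl member's.

Going from the gas phase to the conductor-like model of acetonitrile, the barrier of the ethoxycarbonyl member moves by +0.4 kcal/mol, that of the (trimethylsilyl)methyl member by 0.0 kcal/mol; the gap between the two, counted as the (trimethylsilyl)methyl member's barrier less the ethoxycarbonyl member's, changes from -4.3 kcal/mol to -4.7 kcal/mol, by 0.4 kcal/mol.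

Across 79 counted pairs of 54 reactions in this class, barriers move by 0.5 kcal/mol in the median, gaps by 0.4 kcal/mol, each taken without its sign; in eight of ten pairs the gap moves by 0.7 kcal/mol at most; of the 64 pairs whose gap is called in the gas phase, the order is kept in the conductor-like model of acetonitrile by 62, turned round by none and too close to call for 2; this pair is among those counted.

When a further pair of the class is taken up, what the gap is in the gas phase serves as the estimate in the conductor-like model of acetonitrile, and 0.7 kcal/mol is what eight of ten keep within; the barriers themselves move somewhat further: 0.5 kcal/mol in the median against 0.4 kcal/mol, less than twice as far; these numbers leave aside how near the continuum model comes to the truth.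

This pair's gap moves by 0.4 kcal/mol, within the 0.7 kcal/mol that eight of ten keep; and the order stands: the lower barrier is the (trimethylsilyl)methyl member's in the gas phase and in the conductor-like model of acetonitrile.

How often such an estimate holds was counted on some computed cases of the class; for further cases it may hold less often.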